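`CCC[C@H:4]1[CH2:3][C:7](=O)[O:9]1>>CCC[CH:4]=[CH2:3].O=[C:7]=[O:9]` is the propyl member and `O=[C:7]1[CH2:3][C@H:4](c2ccncc2)[O:9]1>>O=[C:7]=[O:9].c1cc([CH:4]=[CH2:3])ccn1` is the 4-pyridyl member. Taken from left to right as drawn, the one reaction is a loss of carbon dioxide from a beta-lactone ([2+2] cycloreversion to an alkene) and so is the other.

The single change between the two structures is the group on C4: a straight chain of three carbons in the propyl member, and in the 4-pyridyl member a six-membered ring with one nitrogen, bound through the ring carbon opposite that nitrogen. On the left-hand side of each reaction stands one molecule with a four-membered ring. The ring atoms are C3, C4, O9 and C7: C3 is a methylene carbon, C4 carries one hydrogen and the varied group, C7 is the carbonyl carbon, and O9 links C7 to C4. On the right-hand side stand two molecules: carbon dioxide, which holds C7 and O9, and an alkene, which holds C3 and C4. In both reactions C3-C7 breaks and C4-O9 breaks. C3-C4 rises to a double bond, and O9-C7 rises to a double bond. On the left-hand side the varied group sits on C4, a ring carbon; on the right-hand side it sits on C4 as one end of the alkene double bond. Carbon dioxide carries no part of it.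

Right-hand side less left-hand side, taken between the separate, relaxed molecules of the two sides: that is either member's reaction energy; lower means more negative or less positive, and a lower member is named only where the two differ by more than 1.0 kcal/mol; the four reaction energies are computed at B3LYP-D3(BJ)/def2-SVP for the gas phase; neither kind of energy has structures of its own: structures and harmonic frequencies are those of B3LYP-D3(BJ)/def2-SVP; in the free energies the temperature is 298.15 K and each molecule is an ideal gas at 1 atm; where one molecule becomes two, vibration is traded for the free motion of a further molecule, and the entropy so gained puts the reaction energy in free energy below the electronic one. For the reaction energy in electronic energy the calculation returns -6.9 kcal/mol for the propyl member and -11.8 kcal/mol for the 4-pyridyl member: a difference of 4.9 kcal/mol, and the 4-pyridyl member lies lower. In free energy, -20.8 kcal/mol is computed as the reaction energy of the propyl member, -25.2 kcal/mol as that of the 4-pyridyl member, so that the 4-pyridyl member lies 4.4 kcal/mol lower. Subtracting the propyl member's reaction energy from the 4-pyridyl member's gives the energy of a formal exchange: the 4-pyridyl member's reaction forwards, the propyl member's backwards. The shifts from electronic energy to free energy are -13.9 kcal/mol (the propyl member) and -13.4 kcal/mol (the 4-pyridyl member): the difference goes from -4.9 kcal/mol to -4.4 kcal/mol, a change of 0.5 kcal/mol. In this class, where 196 pairs of 106 reactions are counted, one reaction energy shifts by 13.7 kcal/mol and a pair's difference by 0.4 kcal/mol (median sizes); in eight pairs out of ten the difference changes by 0.7 kcal/mol at most; 140 pairs can be ranked in electronic energy, and in free energy the ranking is unchanged in 133, reversed in none and lost, as too close, in 7; this pair was itself counted. Looking ahead to the next pair of this class, the difference in free energy can be put equal to the one in electronic energy, a rule that is off by 0.7 kcal/mol or less eight times out of ten; the ranking is kept in 133 of 140 ranked pairs; single reaction energies are shifted at least twice as much, 13.7 kcal/mol against 0.4 kcal/mol in the median; agreement between the two settings is counted; the accuracy of the harmonic treatment is a separate matter. The rule, applied to this pair, misses by 0.5 kcal/mol, within the 0.7 kcal/mol allowed; the ranking is the same both times: the 4-pyridyl member lies lower in electronic energy and in free energy.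

How often such an estimate holds was counted on some computed cases of the class; for further cases it may hold less often.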